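The forecaster pictured a formyl group and a hydrogen handed over to the two carbons of an alkene through a ring of reacting atoms. I keep that thought and lay the structures out for myself.

The reactants are `[CH2:5]=[CH2:6]` and `[H]/N=C/[N:2]([CH:8]=O)[CH3:1]`. The products are `[H]/N=C/[N:2]=[CH2:1]` and `O=[CH:8][CH2:6][CH3:5]`. I list the bonds. C5-H1 forms. C6-C8 forms. H1-C1 breaks. C8-N2 breaks. C1-N2 rises to a double bond. C6-C5 drops to a single bond. The reacting atoms make a ring of six atoms at the saddle point. Good. That is the bookkeeping.

Now the forecast, before I look at anything computed. The forecaster reasoned that the lone pair on N2 is shared between the formyl group and the imine unit. It thought that this sharing should weaken the amide bond somewhat, and that it should take something off the barrier. Against that, the forecaster argued that ethylene is an unactivated partner with no polar bias. It mistakenly reasoned that the hydrogen also leaves an unactivated methyl carbon, though that carbon is α to the nitrogen N2, and concluded that both bond-forming events should demand considerable distortion. Breaking an amide bond and a methyl carbon-hydrogen bond at once should be costly, in the forecaster's view, even with two new bonds in return. From there the forecaster guessed its barrier. The forecaster judged the exchange of bonds to be roughly balanced, so it expected a central transition state. The new carbon-carbon contact should then still be long there. The methyl carbon-hydrogen bond should be stretched beyond its normal length, but the forecaster expected it to be only partly broken.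

The saddle point and the energies are the RGD1 data set's: electronic energies at B3LYP-D3/TZVP in the gas phase, each side as the set optimised it, each molecule on its own. The set assigned the saddle point to this reaction with a trained classifier and reports no path followed from it at a DFT level. Bond orders (Wiberg, IAO basis) and IAO charges are ours, at B3LYP-D3(BJ)/def2-SVP on the set's geometries.

I take the geometry of the saddle point bond by bond. For the new carbon-carbon contact the optimised structure has a C6-C8 distance of 2.16 Å at the transition state. On that length: the forecast of 2.15 Å for C6-C8 came out 0.01 Å too short, which counts as a hit. Next the hydrogen and its old carbon. I find an H1-C1 distance of 1.78 Å. The forecast of 1.40 Å for H1-C1 came out 0.38 Å too short. The same hydrogen sits beside its new carbon with a C5-H1 distance of 1.17 Å. The amide bond shows a C8-N2 distance of 1.46 Å.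

How far has each bond come? For the hydrogen pair: H1-C1 stands at 80% of its change in bond order, and C5-H1 stands at 79% of its change in bond order. For the formyl pair: C6-C8 stands at 36% of its change in bond order, and C8-N2 stands at 20% of its change in bond order. I want one figure for all four: on average the four forming and breaking bonds stand at 54% of their change in bond order. Where the transition state lies between the two sides: the blind forecast that the transition state would be central holds: the transition state is central.

Now the energies. The step comes with a 12.3 kcal/mol reaction energy. At this level, that lies uphill of the roughly balanced exchange of bonds that the forecaster expected. The way back has a reverse barrier above the separate products that comes to 37.8 kcal/mol. The forward direction has a 50.0 kcal/mol barrier above the separate reactants. As for that height, the blind forecast of 45.0 kcal/mol for the barrier came out 5.0 kcal/mol too low. A second calculation, at the more reliable ωB97M-V/def2-TZVP//B3LYP-D3(BJ)/def2-SVP and with each molecule at its lowest located minimum, gives this step a forward barrier of 57.0 kcal/mol.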